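The forecaster's first thought starts from this drawing: `FC[C:5]#[CH:3].Cl[B:4](Cl)[Cl:1]>>FC/[C:5](=[CH:3]/[Cl:1])[B:4](Cl)Cl`. The forecaster pictured boron attacking the pi system as an electrophile. The step drawn here, read from left to right, is a haloboration of an alkyne, boron and the halogen adding to one side over four centres. Partner A is `[CH:3]#[C:5]CF`, which bears C3 and C5, and partner B is `Cl[B:4](Cl)[Cl:1]`, which bears Cl1 and B4.

I read the drawing for myself. C3 is the terminal carbon and keeps its hydrogen. C5 carries the fluoromethyl group. C3 and C5 share a triple bond on the left and a double bond on the right. C5-B4 forms. C3-Cl1 forms. B4-Cl1 breaks. That makes two bonds formed and one lost. Three chlorines start on boron, and two stay there.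

Now I follow the forecaster again. It reasoned that the two remaining chlorines would keep boron electrophilic. The forecaster pictured one cyclic transition state that would let the bond to boron form while B4-Cl1 loosened. The forecaster expected C5-B4 to be fairly advanced there. It thought B4-Cl1 would be stretched yet unbroken. The forecaster guessed a length for each of these two bonds. It concluded that a transition state with such bonds would be central. The forecaster argued that moving chlorine off a boron on its way to four neighbours would cost energy. It guessed a figure for the climb from the complex of the two partners.

Now the calculation. I commit to the geometry before anything else. What kind of point is this? The optimised structure has a single imaginary frequency of 210i cm-1.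

I start with the carbon-boron bond. I anchor it on the finished bond: C5-B4 at 1.55 Å at the product end of the path. The computed structure holds C5-B4 at 1.71 Å at the transition state. The forecast of 1.85 Å for C5-B4 was 0.14 Å too long, which counts as a hit.

Now I go to the bond that breaks. It starts as B4-Cl1 at 1.75 Å at the reactant end of the path. Then comes B4-Cl1 at 1.92 Å at the transition state. The forecast of 2.05 Å for B4-Cl1 was 0.13 Å too long, which counts as a hit.

That leaves the bond from chlorine to carbon. I read it as C3-Cl1 at 2.45 Å. Its goal is C3-Cl1 at 1.72 Å at the product end of the path. Which atoms carry the motion? C3-Cl1 makes up 70% of the stretching of the three forming and breaking bonds in the imaginary mode, while C5-B4 makes up 20% of the stretching of the three forming and breaking bonds in the imaginary mode. I add that B4-Cl1 makes up 11% of the stretching of the three forming and breaking bonds in the imaginary mode.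

Now I need the height of the step. Energies are given in free energy (harmonic, 1 M) at ωB97M-V/def2-TZVP//B3LYP-D3(BJ)/def2-SVP in the gas phase, unless something else is named, and a barrier is counted from the complex of the two partners. As a side view I note a 12.6 kcal/mol barrier in electronic energy above the separated molecules at B3LYP-D3(BJ)/def2-SVP in the gas phase. I commit to the main number now: the step costs a 24.5 kcal/mol barrier in free energy (harmonic, 1 M) above the complex of the two partners at ωB97M-V/def2-TZVP//B3LYP-D3(BJ)/def2-SVP in the gas phase. The blind forecast of 22.0 kcal/mol for the barrier in free energy (harmonic, 1 M) above the complex of the two partners at ωB97M-V/def2-TZVP//B3LYP-D3(BJ)/def2-SVP in the gas phase was 2.5 kcal/mol too low.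

Where does the energy go? The electronic distortion energy of partner B at B3LYP-D3(BJ)/def2-SVP in the gas phase, 27.1 kcal/mol, is larger than that of partner A, 13.8 kcal/mol. Set against those stands an electronic interaction energy of -28.2 kcal/mol between the two distorted partners at the transition state at B3LYP-D3(BJ)/def2-SVP in the gas phase. The path closes with a reaction energy of -9.4 kcal/mol in free energy (harmonic, 1 M) between the minima at the two ends of the path at ωB97M-V/def2-TZVP//B3LYP-D3(BJ)/def2-SVP in the gas phase.

One question remains. By bond order is meant the Wiberg bond order in the IAO basis, by charge the IAO charge, at B3LYP-D3(BJ)/def2-SVP. How far have the bonds come? The structure has a C5-B4 bond order of 0.64 at the transition state and a C3-Cl1 bond order of 0.25. Beside them I set a B4-Cl1 bond order of 0.82 and a C5-C3 bond order of 2.16. C3 carries a charge of -0.20 e on C3 at the reactant end of the path, then a charge of 0.04 e on C3 at the transition state. Cl1 carries a charge of -0.03 e on Cl1 at the reactant end of the path, then a charge of -0.14 e on Cl1 at the transition state. Now the progress of each bond. C5-B4 has made 60% of its change in bond order. B4-Cl1 has made 33% of its change in bond order, and C3-Cl1 has made 23% of its change in bond order. On average the three forming and breaking bonds stand at 39% of their change in bond order. The blind forecast that the transition state would be central does not hold: this is an early transition state.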